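On seeing the structures, the forecaster pictured a ring closing over four atoms, and it reasoned that everything else would hang on what such a ring costs. The structures themselves say this much. The reactant is `[H]/N=[CH:8]/[O:9][CH:1](C)[OH:5]`. C1 carries a methyl group, the hydroxyl oxygen O5 and the oxygen O9, and O9 is in turn bonded to C8, the carbon that is doubly bonded to nitrogen. The products are `C[CH:1]=[O:9]` and `[H]/N=[CH:8]/[OH:5]`. Setting the two sides next to each other, C8-O5 forms, C8-O9 breaks and C1-O5 breaks, while C1-O9 rises to a double bond. The reacting atoms C1, O9, C8 and O5 form a ring of four atoms at the transition state.

What would one need to know to guess the barrier? The forecaster reasoned that C8 should be open to attack by O5 thanks to the neighbouring nitrogen. It also thought that the lone pairs on the two oxygens would ease the ring. Against this, the forecaster argued that the ring would force poor overlap for the approach of O5 to C8, and it expected only mild help from the methyl group on C1. Weighing these, the forecaster concluded that the rearrangement should be costly. What would one need to know to place the transition state? The forecaster assumed that the two sides would lie close in energy, and it reasoned that one forming bond would have to be balanced against two breaking ones. From this it guessed a central transition state. For the two breaking bonds the forecaster expected both to be markedly stretched, and it expected C1-O5 to be stretched a little further than C8-O9.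

The saddle point and the energies are the RGD1 data set's: electronic energies at B3LYP-D3/TZVP in the gas phase, each side as the set optimised it, each molecule on its own. The set assigned the saddle point to this reaction with a trained classifier and reports no path followed from it at a DFT level. Bond orders (Wiberg, IAO basis) and IAO charges are ours, at B3LYP-D3(BJ)/def2-SVP on the set's geometries.

The opening question for a sceptic is geometric: how long are the breaking bonds at the saddle point? For the bond between the imine carbon and the bridging oxygen, the optimised structure has a C8-O9 distance of 1.79 Å at the transition state. On that length, the forecast of 1.85 Å for C8-O9 came out 0.06 Å too long, which counts as a hit. The other breaking bond sits at the hemiacetal carbon, where the calculation finds a C1-O5 distance of 1.61 Å. The forecast of 1.90 Å for C1-O5 came out 0.29 Å too long. The two can be set side by side: C1-O5 at the transition state, 1.61 Å, is shorter than C8-O9, 1.79 Å. The forecaster's guess that C1-O5 would be stretched further than C8-O9 did not hold. The forming bond completes the ring, with a C8-O5 distance of 1.67 Å at the transition state.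

Lengths alone do not say what share of its change each bond has made, and that is what has to be known next. The bond orders speak to it: C8-O5 has made 52% of its change in bond order, and C8-O9 has made 60% of its change in bond order. For the third bond, C1-O5 has made 36% of its change in bond order. Across the set, the three forming and breaking bonds have made 49% of their change in bond order on average, and the same analysis yields a synchronicity of 0.86 at the transition state. As to where the saddle point stands between the two sides, the blind forecast that the transition state would be central holds: the saddle point is central.

What remains is the energy, and here three numbers have to be asked for. How do the two sides compare? The computed answer is a reaction energy of 15.4 kcal/mol. At this level, with the products taken separately, the reaction is more uphill than the forecaster assumed. How high is the way back? The data set has a 51.5 kcal/mol reverse barrier above the separate products. And how high is the forward climb through the ring of four atoms? It comes out as a barrier of 66.9 kcal/mol above the reactant. Regarding this height, the blind forecast of 42.0 kcal/mol for the barrier came out 24.9 kcal/mol too low.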